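`N#Cc1cccc([C:9]2=[CH:2][CH:6]=[CH:4][CH2:1][S:10](=O)(=O)[CH2:7]2)c1`

Start at the sulfur: S10 carries two oxygens and is bonded to two methylene carbons, C1 and C7, and those two sulfur-carbon bonds are the ones to watch. C1 has two hydrogens and is bonded to C4, a ring alkene carbon with one hydrogen. C7 also has two hydrogens and is bonded to C9, which has no hydrogen and carries the aryl group, a phenyl ring with a cyano group meta to the point of attachment. As drawn: `N#Cc1cccc([C:9]2=[CH:2][CH:6]=[CH:4][CH2:1][S:10](=O)(=O)[CH2:7]2)c1>>N#Cc1cccc([C:9](/[CH:2]=[CH:6]\[CH:4]=[CH2:1])=[CH2:7])c1.O=[S:10]=O`. As drawn, from left to right, this step is a cheletropic loss of sulfur dioxide from a 2,7-dihydrothiepine 1,1-dioxide to a hexa-1,3,5-triene whose middle double bond is cis along the chain. The reactant's seven-membered ring runs C9, C2, C6, C4, C1, S10, C7 and back to C9. Its two double bonds are C2-C9 and C4-C6, and C6-C2 is the single bond joining them. C2, C6 and C4 each bear one hydrogen. In the step, C1-S10 breaks and C7-S10 breaks. Sulfur leaves with both its oxygens as sulfur dioxide, and the ring is gone. C1-C4 rises to a double bond, C6-C2 rises to a double bond and C9-C7 rises to a double bond, while C4-C6 drops to a single bond and C2-C9 drops to a single bond. C1 and C7 each end as a terminal methylene carbon of the open chain, and C7 is double-bonded to the aryl-bearing C9. Both barriers are electronic energies in the gas phase, counted from the reactant at its lowest located minimum, on geometries from B3LYP-D3(BJ)/def2-SVP. The barrier of this step: 21.3 kcal/mol at B3LYP-D3(BJ)/def2-SVP; 38.2 kcal/mol at ωB97M-V/def2-TZVP; the move, +16.9 kcal/mol. Eight of ten of the 109 steps of its class computed alike show a move between +16.1 kcal/mol and +17.3 kcal/mol, with a median of +16.9 kcal/mol: this step lies inside that span. With the median of the class added, the barrier at B3LYP-D3(BJ)/def2-SVP met the one at ωB97M-V/def2-TZVP within 0.8 kcal/mol in eight of ten or more of the counted steps; the same sum and allowance serve for a next step computed alike. With nothing added this step's barriers at B3LYP-D3(BJ)/def2-SVP and at ωB97M-V/def2-TZVP lie 16.9 kcal/mol apart; adding the median gives 38.2 kcal/mol and leaves 0.0 kcal/mol: within the allowance. This step belongs to the 109 steps counted.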